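In `O=[C:2]1[O:5][CH2:3][CH:9]=[CH:1][C@H:6]1C(F)(F)F` the trifluoromethyl group sits on C6, which is bonded to the carbonyl carbon C2 and to the alkene carbon C1. The ring oxygen O5 links C2 to the methylene carbon C3, and C3 is bonded to the other alkene carbon C9. The ring as drawn holds six atoms. The products are `O=[C:2]=[O:5]` and `[CH2:3]=[CH:9]/[CH:1]=[CH:6]/C(F)(F)F`. Along the way, C6-C2 and C3-O5 break, C6-C1, C9-C3 and O5-C2 each rise to a double bond, and C1-C9 drops to a single bond.

The forecaster reasoned that losing carbon dioxide from such a ring would take considerable heating. It thought that the inductive pull of the trifluoromethyl group should weaken C6-C2. It expected the allylic position of C3 to ease the loss of C3-O5, and it judged that these two effects would lower the barrier somewhat. The forecaster reasoned that two broken single bonds would be paid for by a net gain of two pi bonds and by the stability of carbon dioxide and a conjugated diene. It concluded that the reaction energy should be negative.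

For what follows, unless something else is named, an energy here is an electronic energy at ωB97M-V/def2-TZVP on geometries from B3LYP-D3(BJ)/def2-SVP in the gas phase, and a barrier is counted from the reactant at its lowest located minimum. The calculation finds a 46.0 kcal/mol barrier in electronic energy above the reactant at its lowest located minimum at ωB97M-V/def2-TZVP//B3LYP-D3(BJ)/def2-SVP in the gas phase. On the height of the saddle point, the blind forecast of 39.0 kcal/mol for the barrier in electronic energy above the reactant at its lowest located minimum at ωB97M-V/def2-TZVP//B3LYP-D3(BJ)/def2-SVP in the gas phase lies 7.0 kcal/mol under the calculated value. Comparing the two sides of the step, the computed result is a reaction energy of -1.6 kcal/mol in electronic energy between the separate, relaxed molecules of the two sides at ωB97M-V/def2-TZVP//B3LYP-D3(BJ)/def2-SVP in the gas phase. The blind forecast of -6.0 kcal/mol for the reaction energy in electronic energy between the separate, relaxed molecules of the two sides at ωB97M-V/def2-TZVP//B3LYP-D3(BJ)/def2-SVP in the gas phase lies 4.4 kcal/mol under the calculated value.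

The same saddle point carries a different value under each method. On the geometries optimised at B3LYP-D3(BJ)/def2-SVP, the saddle point's and those of the minima on both sides, the barrier in electronic energy above the reactant at its lowest located minimum in the gas phase comes to 40.8 kcal/mol at B3LYP-D3(BJ)/def2-SVP, 48.7 kcal/mol at M06-2X/6-31G(d), 45.9 kcal/mol at PBE0-D3(BJ)/def2-SVP, 43.6 kcal/mol at PBE0-D3(BJ)/def2-TZVP and 46.0 kcal/mol at ωB97M-V/def2-TZVP. Taking the methods one at a time, set against B3LYP-D3(BJ)/def2-SVP, M06-2X/6-31G(d)//B3LYP-D3(BJ)/def2-SVP raises the barrier, counted from the reactant at its lowest located minimum, by 7.9 kcal/mol, both in electronic energy in the gas phase. Of the remaining two, set against B3LYP-D3(BJ)/def2-SVP, PBE0-D3(BJ)/def2-SVP//B3LYP-D3(BJ)/def2-SVP raises the barrier, counted from the reactant at its lowest located minimum, by 5.1 kcal/mol, both in electronic energy in the gas phase, while set against B3LYP-D3(BJ)/def2-SVP, PBE0-D3(BJ)/def2-TZVP//B3LYP-D3(BJ)/def2-SVP raises the barrier, counted from the reactant at its lowest located minimum, by 2.8 kcal/mol, both in electronic energy in the gas phase.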